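Begin at the reactant end of the path, before any bond has started to change, with the two partners still as drawn on the left of this reaction: `C[C:3]#[N+:4][CH2-:1].FC(F)(F)[C:9]#[CH:8]>>C[C:3]1=[N:4][CH2:1][C:9](C(F)(F)F)=[CH:8]1`. The step drawn here, read from left to right, is a 1,3-dipolar cycloaddition of a nitrile ylide to an alkyne.

What do you have on the left? One partner is `C[C:3]#[N+:4][CH2-:1]`. Read it from its methyl group. That group sits on C3, and C3 is joined by a triple bond to N4, which carries a formal plus charge. N4 is bonded to C1, a methylene end with a formal minus charge. So the chain of reacting atoms has carbon at both ends and nitrogen in the middle.

And the other partner? It is `FC(F)(F)[C:9]#[CH:8]`, a terminal alkyne. Its triple bond joins C8 and C9. C8 bears one hydrogen, and C9 bears the trifluoromethyl group.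

Now look at what sits on each carbon that takes part. C3 has the methyl group, C1 has two hydrogens, C8 has one hydrogen, and C9 has the trifluoromethyl group. The two ends of the alkyne are therefore different, and so are the two ends of the chain.

Which atoms find each other? Follow the labels across the arrow. C3-C8 forms, so the carbon with the methyl group is joined to the carbon with the hydrogen. C1-C9 forms, so the methylene end is joined to the carbon with the trifluoromethyl group. Those are the two new bonds, and the drawing shows none that breaks. C8-C9 is drawn triple on the left and double on the right.

What stands on the right, then? The product is `C[C:3]1=[N:4][CH2:1][C:9](C(F)(F)F)=[CH:8]1`, a five-membered ring of four carbons and one nitrogen. Walk round it by the labels: C3 is double-bonded to N4, N4 is bonded to C1, C1 to C9, C9 is double-bonded to C8, and C8 closes the ring back on C3. The methyl group is still on C3, the trifluoromethyl group is still on C9, C8 still has its one hydrogen, and C1 still has two. The formal charges of the left-hand side are gone, and the product is drawn neutral.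

A bond's progress is the share made of its change in Wiberg bond order from end to end of the path; the energies, electronic, in the gas phase, at B3LYP-D3(BJ)/def2-SVP, count from the complex of the two partners. 4.0 kcal/mol up to the saddle point, -95.5 kcal/mol from end to end of the path. The saddle point in numbers: C3-C8 2.51 Å (bond order 0.19) and C1-C9 2.58 Å (bond order 0.15). At the saddle point the two forming bonds have come 15% of their way on the mean; its class, 46 steps computed alike, has a median of 16%, with eight of ten from 14% to 20%: this step lies at the lower edge of that span. Halved at the median of their reaction energies, -91.5 kcal/mol, these steps show a median of 16% at the saddle points of the more downhill half and of 17% in the other half: in this class the two halves do not part clearly; this step is of the more downhill half. Its class beside two others computed alike, in the order of their median reaction energies; each gives that median and the median of how far the bonds have come at the saddle points: this step's class, 46 steps: -91.5 kcal/mol, 16%; a rearrangement of an isocyanide to a nitrile, 195 steps: -19.3 kcal/mol, 61%; a cheletropic loss of carbon monoxide from a cyclic ketone to a diene, 333 steps: +28.4 kcal/mol, 58%.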